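At the reactant end of the path stands `C=[N:3]/C(O)=[C:4](/C)[C:7](=C)N`, with every bond as drawn. C4 is an alkene carbon that carries a methyl group and C7. Its partner in the double bond carries a hydroxyl group and the imine nitrogen N3, which is itself doubly bonded to a terminal methylene group. C7 belongs to an enamine unit: it is doubly bonded to its own terminal methylene group and bears an amino group. N3 and C7 are thus separated by two carbon atoms, C4 and the hydroxyl-bearing carbon.

The product is `C=[N+:3](/C(O)=[C-:4]/C)[C:7](=C)N`. Reading one drawing against the other gives the whole of the change. C7-N3 forms, and C4-C7 breaks. The enamine unit leaves carbon and arrives on nitrogen with its double bond and its amino group as they were. N3 is drawn with a positive formal charge in the product, where it has three carbon neighbours; C4 is drawn with a negative formal charge, where it keeps only the methyl group and the double bond.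

Three questions are open. How do the two bonds stand at successive points of the path? Where on the path does the transition state lie? How high is the barrier?

Two conventions are needed for what comes next. Throughout, by bond order is meant the Wiberg bond order in the IAO basis. For the energies, barriers are counted from the minimum at the reactant end of the path; unless something else is named they are given in electronic energy, in the gas phase, at B3LYP-D3(BJ)/def2-SVP.

The place to look is the triangle of N3, C4 and C7, and in it the distance from N3 to C7 set against the bond that still holds C7 to C4. In the calculation, 1% into the stretch of the path in which the bonds change, the electronic energy at B3LYP-D3(BJ)/def2-SVP in the gas phase stands at 13.5 kcal/mol above the minimum at the reactant end of the path; C7-N3 is 2.51 Å long (bond order 0.01), C4-C7 is 1.50 Å long (0.97).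

The next thing to examine is the same pair of contacts near the middle of the stretch, with attention to the bond order that N3 and C7 share and to the one that C4 and C7 retain. There, 49% into that stretch the energy stands at 70.4 kcal/mol; C7-N3 is 1.86 Å long (bond order 0.32), C4-C7 is 1.68 Å long (0.87).

Which of the two changes has come further at the saddle point? According to the computed bond orders, at the transition state, C7-N3 is further along than C4-C7. Each bond also has its own midpoint on the path: C7-N3 is half changed at 54% of the stretch of the path in which the bonds change, and C4-C7 is half changed at 64% of that stretch.

Where does the saddle point itself lie? On the computed path, the transition state comes at 68% of that stretch, and judged by how far the bond changes have come, the transition state is late. As for the form of the profile, the path has a single stage.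

What remains is the height of the climb. The path's own level yields a barrier in electronic energy above the minimum at the reactant end of the path at B3LYP-D3(BJ)/def2-SVP in the gas phase that comes to 86.2 kcal/mol. A single-point energy on the same geometries yields a barrier in electronic energy above the minimum at the reactant end of the path at ωB97M-V/def2-TZVP//B3LYP-D3(BJ)/def2-SVP in the gas phase that comes to 85.1 kcal/mol.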